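`Br[c:9]1[cH:4][cH:8]o[cH:2]1.Fc1ccc([CH:1]=[O:6])cc1`

The ring in which the bonds change has six atoms, C8, C4, C9, C2, O6 and C1, and the reaction as drawn places all of them: `Br[c:9]1[cH:4][cH:8]o[cH:2]1.Fc1ccc([CH:1]=[O:6])cc1>>Fc1ccc([C@@H:1]2[C@@H:8]3O[C@@H:2]([C:9](Br)=[CH:4]3)[O:6]2)cc1`.

The step drawn here, read from left to right, is a hetero-Diels-Alder reaction of a diene with a heterodienophile.

Partner A is `Br[c:9]1[cH:4][cH:8]o[cH:2]1`, which bears C2, C4, C8 and C9, and partner B is `[O:6]=[CH:1]c1ccc(F)cc1`, which bears C1 and O6.

What has to change? Two bonds form, C8-C1 and C2-O6. C4-C9 rises to a double bond. C8-C4 drops to a single bond, C9-C2 drops to a single bond, and C1-O6 drops to a single bond.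

Which groups stand on or beside these atoms? In partner A, C8 and C2 are both joined to the ring oxygen, and each carries a hydrogen. The bromine sits on C9, directly next to C2 and inside the double bond of the product. In partner B, C1 carries a hydrogen and the para-fluorophenyl ring. The product is a bicycle with the old ring oxygen as a bridge.

How long are the two new bonds at the saddle point? The optimised structure has lengths of 1.93 Å for C8-C1 and 1.91 Å for C2-O6 at the transition state, and it has a single imaginary frequency of 579i cm-1. In the product, the bicycle holds C8-C1 measuring 1.58 Å at the product end of the path and C2-O6 measuring 1.43 Å.

How far has each new bond come? Charges are IAO charges and bond orders are Wiberg bond orders in the IAO basis. In the calculation, the bond order of C8-C1 at the transition state, 0.56, is larger than that of C2-O6, 0.43. Measured on the way to the product, C8-C1 has covered 60% of the way to its product bond order at the transition state, and C2-O6 has covered 47% of the way to its product bond order.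

What of the bonds already present? Partner A shows a C4-C9 bond order of 1.59, a C8-C4 bond order of 1.20 and a C9-C2 bond order of 1.18. The carbonyl of partner B shows a C1-O6 bond order of 1.32.

Where does the saddle point lie between the two ends, and does the path have a single stage? The saddle point is central, and along the path the bonds change in one stage.

Which partner supplies electrons to the other? At the saddle point, partner A has given up 0.27 e of charge at the transition state, and partner B has taken up 0.27 e of charge at the transition state. At the carbonyl oxygen, the calculation has -0.39 e on O6 at the reactant end of the path and -0.46 e on O6 at the transition state. The furan carbon that meets this oxygen carries 0.02 e on C2 at the reactant end of the path and 0.18 e on C2 at the transition state.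

How high is the climb to this point? What follows is free energy (harmonic, 1 M) at B3LYP-D3(BJ)/def2-SVP in the gas phase, with each barrier counted from the separated molecules, wherever nothing else is named. The transition state computed for this step is the exo one. The climb comes out as a barrier of 38.7 kcal/mol at B3LYP-D3(BJ)/def2-SVP in the gas phase, in free energy (harmonic, 1 M), above the separated molecules.

Where does the step end? It ends with a reaction energy of 22.8 kcal/mol at B3LYP-D3(BJ)/def2-SVP in the gas phase, in free energy (harmonic, 1 M), between the separate, relaxed molecules of the two sides.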